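In `CC[S+:4]([CH-:5]C1CCC1)[CH2:3][CH3:7]` the sulfur S4 carries a formal positive charge and three carbon groups. Two of them are ethyl groups. The third is C5, a carbon with a formal negative charge that holds one hydrogen and a cyclobutyl ring. So plus and minus sit on neighbouring atoms. One ethyl group carries the labels: C3 is bonded to S4, and C7 at the far end holds H7. C5, S4, C3 and C7 form a chain, with H7 on its end.

The step as drawn is `CC[S+:4]([CH2:3][CH3:7])[CH-:5]C1CCC1>>[CH2:7]=[CH2:3].CC[S:4][CH2:5]C1CCC1`. On the right stand ethylene, `[CH2:7]=[CH2:3]`, and the sulfide `CC[S:4][CH2:5]C1CCC1`. The H7-C5 bond forms, while H7-C7 and C3-S4 break. C7-C3 rises to a double bond.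

The step drawn here, read from left to right, is an alpha',beta elimination of a free sulfonium ylide over five centres, the ylide carbon taking the beta hydrogen, giving an alkene and a sulfide.

The forecaster reasoned that the ylide was charge-separated with no conjugating group to spread the charge on C5. It reasoned that a neutral sulfide and ethylene would remove that separation entirely. A carbon-carbon pi bond and a strong H7-C5 bond should replace a polarised carbon-sulfur bond. Therefore the forecaster expected a step running downhill.

The forecaster judged the carbanion a strong base and the hydrogen on C7 only weakly acidic. It thought the transfer of H7 would pass through a cyclic geometry with a bent carbon-hydrogen-carbon line, and that C3-S4 would stretch in concert. The eager, high-lying ylide was thought to keep the climb from growing large.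

What does the saddle point cost? The level is ωB97M-V/def2-TZVP//B3LYP-D3(BJ)/def2-SVP in the gas phase, the energies are given in electronic energy and a barrier is counted from the reactant at its lowest located minimum, unless something else is named. The calculation arrives at a barrier of 21.5 kcal/mol in electronic energy above the reactant at its lowest located minimum at ωB97M-V/def2-TZVP//B3LYP-D3(BJ)/def2-SVP in the gas phase. The blind forecast of 24.0 kcal/mol for the barrier in electronic energy above the reactant at its lowest located minimum at ωB97M-V/def2-TZVP//B3LYP-D3(BJ)/def2-SVP in the gas phase came out 2.5 kcal/mol too high.

The vibrations enter next, with a barrier of 19.5 kcal/mol in electronic energy with zero-point energy above the reactant at its lowest located minimum at ωB97M-V/def2-TZVP//B3LYP-D3(BJ)/def2-SVP in the gas phase. The heat terms then give a barrier of 18.9 kcal/mol in enthalpy above the reactant at its lowest located minimum at ωB97M-V/def2-TZVP//B3LYP-D3(BJ)/def2-SVP in the gas phase.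

The quantity that goes into a rate constant weighs the heat of activation against the temperature times the entropy of activation.

The harmonic treatment comes to a barrier of 20.4 kcal/mol in free energy (harmonic, 1 atm) above the reactant at its lowest located minimum at ωB97M-V/def2-TZVP//B3LYP-D3(BJ)/def2-SVP in the gas phase. A change of standard state leaves a barrier of 20.4 kcal/mol in free energy (harmonic, 1 M) above the reactant at its lowest located minimum at ωB97M-V/def2-TZVP//B3LYP-D3(BJ)/def2-SVP in the gas phase. The low-mode treatment brings a barrier of 20.2 kcal/mol in free energy (low modes after Grimme, 1 atm) above the reactant at its lowest located minimum at ωB97M-V/def2-TZVP//B3LYP-D3(BJ)/def2-SVP in the gas phase. Its partner at the other standard state is a barrier of 20.2 kcal/mol in free energy (low modes after Grimme, 1 M) above the reactant at its lowest located minimum at ωB97M-V/def2-TZVP//B3LYP-D3(BJ)/def2-SVP in the gas phase.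

Where does the step lead? The geometry level reports a reaction energy that comes to -31.7 kcal/mol in electronic energy between the minima at the two ends of the path at B3LYP-D3(BJ)/def2-SVP in the gas phase. The step carries a reaction energy that comes to -29.4 kcal/mol in electronic energy between the minima at the two ends of the path at ωB97M-V/def2-TZVP//B3LYP-D3(BJ)/def2-SVP in the gas phase. The two sides show a reaction energy that comes to -24.8 kcal/mol in electronic energy between the separate, relaxed molecules of the two sides at ωB97M-V/def2-TZVP//B3LYP-D3(BJ)/def2-SVP in the gas phase. The blind forecast of -38.0 kcal/mol for the reaction energy in electronic energy between the separate, relaxed molecules of the two sides at ωB97M-V/def2-TZVP//B3LYP-D3(BJ)/def2-SVP in the gas phase came out 13.2 kcal/mol too low.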